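`CC(=O)/[CH:3]=[N+:5](/C)[O-:2].[CH:6]#[CH:7]>>CC(=O)[C@@H:3]1[N:5](C)[O:2][CH:7]=[CH:6]1`

`CC(C)(C)/[CH:3]=[N+:5](/C)[O-:2].[CH:6]#[CH:7]>>CC(C)(C)[C@H:3]1[N:5](C)[O:2][CH:7]=[CH:6]1`

Taken from left to right as drawn, each of the two reactions is a 1,3-dipolar cycloaddition of a nitrone to an alkyne.

The acetyl member and the tert-butyl member share one alkyne and one reacting core. On the left-hand side of each stands ethyne, with the triple bond C6-C7, beside a nitrone. In that nitrone, C3 is double-bonded to N5, and N5 carries a methyl group, a formal positive charge and O2, which has a formal negative charge. On the right-hand side of each stands a single molecule, a ring of five atoms in the sequence C3, N5, O2, C7, C6, and the formal charges are gone. The ring holds two bonds that the left-hand side lacks: C3-C6 and O2-C7 are new bonds. C3-N5 drops to a single bond, and C6-C7 drops to a double bond. No pair of bonded atoms is parted.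

The one change from member to member is the group on C3. The acetyl member carries an acetyl group there, bonded through its carbonyl carbon, and the tert-butyl member a tert-butyl group, bonded through its quaternary carbon. C3 is itself an atom whose bonds change. On the left-hand side the group stands on the carbon of the C3-N5 double bond; on the right-hand side it stands on the ring atom C3, which is joined to N5 and C6.

Structures are not part of the comparison: reactants and products are the gas-phase ones in both media; lower means further towards the negative; at 1.0 kcal/mol or less apart, two reaction energies are too close to call; neither the kind of energy nor the level changes: each number is an electronic reaction energy at B3LYP-D3(BJ)/def2-SVP; right-hand side less left-hand side, taken between the separate, relaxed molecules of the two sides: that is either member's reaction energy. For the reaction energy in the gas phase the calculation returns -48.0 kcal/mol for the acetyl member and -51.9 kcal/mol for the tert-butyl member; the difference comes to 3.9 kcal/mol, and the lower value belongs to the tert-butyl member. The acetyl member's reaction energy in a conductor-like polarizable continuum model of acetonitrile amounts to -42.9 kcal/mol, the tert-butyl member's to -46.3 kcal/mol: a difference of 3.4 kcal/mol, and the tert-butyl member lies lower. Subtracting the acetyl member's reaction energy from the tert-butyl member's gives the energy of a formal exchange: the tert-butyl member's reaction forwards, the acetyl member's backwards. The acetyl member's reaction energy shifts by +5.1 kcal/mol between the gas phase and the conductor-like model of acetonitrile; the tert-butyl member's shifts by +5.6 kcal/mol; that takes the difference from -3.9 kcal/mol to -3.4 kcal/mol: a change of 0.5 kcal/mol. In this class, where 482 pairs of 461 reactions are counted, 0.4 kcal/mol is the median size of a difference's change, 5.3 kcal/mol that of a reaction energy's shift; in eight pairs out of ten the change is 0.9 kcal/mol or less; a lower member is named in the gas phase in 315 pairs; in the conductor-like model of acetonitrile that member stays lower in 285, gives way in none, and the call is too close in 30; the pairs counted for the class include this pair. Looking ahead to the next pair of this class, the difference in the gas phase serves as the estimate in the conductor-like model of acetonitrile, to within 0.9 kcal/mol eight times out of ten; the lower member stays the lower in 285 of 315 pairs that can be ranked; one reaction energy alone shifts by 5.3 kcal/mol in the median, at least double the 0.4 kcal/mol of a difference; the accuracy of the continuum model is not what these counts test. Carried over unchanged, this pair's difference would be off by 0.5 kcal/mol, within the 0.9 kcal/mol allowed; in the gas phase as in the conductor-like model of acetonitrile, the lower reaction energy belongs to the tert-butyl member.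

How often such an estimate holds was counted on some computed cases of the class; for further cases it may hold less often.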